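I begin where the forecaster began, with the structures alone: `C1COCCN1C(=O)[C@@H](C)Oc1cccc2ncnc(N[c:4]3[cH:1][cH:2]c(Oc4ccc(C)nc4)c(C)c3)c12.[CH3:5]>>n1c(c2c(nc1)cccc2O[C@@H](C(=O)N1CCOCC1)C)N[C:4]1[C@H:1]([CH:2]=C(Oc2ccc(nc2)C)C(C)=C1)[CH3:5]`. The forecaster pictured C1 changing from flat to tetrahedral as C1-C5 forms. It reasoned that the ring would pay a price for this. It expected that price to be largely repaid by the new sigma bond and by delocalisation of the odd electron.

The drawing shows an attack of a small carbon radical on a carbon of a six-membered aromatic ring. I fix the atoms now. One bond forms, C1-C5. C1 carries a hydrogen and sits between C2 and C4. C4 bears the amino nitrogen. In the product C1 is bonded to the methyl carbon C5, and the odd electron is drawn on C4.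

Back to the forecast. The forecaster reasoned that spin would land on C4, on C2 and on the ring carbon para to C1. It expected the nitrogen lone pair to stabilise the spin on C4. The para methyl group should add a little stabilisation too. The forecaster judged that polar effects would be modest for a nearly neutral methyl radical. It concluded that the electronic barrier should fall slightly below that of benzene. The forecaster argued that association in the gas phase would carry an entropy penalty from the lost translational and rotational freedom of the methyl radical. It expected the free energy barrier to be almost entirely entropic in origin. The forecaster pictured an early transition state with a long forming bond.

That is the forecast. I turn to the calculation.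

Now I need an energy, and the scale is gas-phase free energy (Grimme's treatment of low modes, 298 K, 1 atm), from the separate molecules. Energies and coordinates were computed with a neural network potential named OrbMol v2. I take the overall step at once: it comes with a reaction energy of -6.2 kcal/mol, between the separate, relaxed molecules of both sides. I commit to the height next, and the calculation gives an 18.1 kcal/mol barrier. The blind forecast of 16.0 kcal/mol for the barrier lies 2.1 kcal/mol under the calculated value. The path started from one initial conformer.

Now the geometry. I start with the two ring bonds at C1. The calculation yields C1-C4 at 1.39 Å at the path's reactant end, beside C2-C1 of length 1.38 Å at the path's start. The next picture has C1-C4 of length 1.42 Å in the transition structure, beside a C2-C1 length of 1.41 Å in the transition structure. Then come C1-C4 measuring 1.51 Å at the path's end and C2-C1 measuring 1.50 Å in the path's last minimum.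

One bond remains, the new one. I note C1-C5 measuring 1.54 Å at the path's end. I commit to the key distance: the optimised structure shows C1-C5 at 2.20 Å in the transition structure. The guess of 2.28 Å for C1-C5 is 0.08 Å longer than the calculated value. The potential aims to copy ωB97M-V/def2-TZVPD. To agree with DFT on steps of this kind, the energy of the separated reactants was raised by four tenths of a kcal/mol.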